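We stand at the reactant end of the path and draw on the board what goes in and what comes out: `[CH:7]#[N+:8][S-:5].CC(=O)c1ccc([C:9]#[CH:6])cc1>>CC(=O)c1ccc(-[c:9]2[s:5][n:8][cH:7][cH:6]2)cc1`. On the left, C7 carries one hydrogen and is triply bonded to N8, and N8 is bonded to S5; N8 bears the positive formal charge and S5 the negative one. In the alkyne, C6 is the terminal carbon with its hydrogen, and C9 is attached to a benzene ring that carries an acetyl group at the para position.

As drawn, from left to right, this step is a 1,3-dipolar cycloaddition of a nitrile sulfide to an alkyne.

Comparing the two sides, we mark C7-C6 and S5-C9 as the new bonds: two bonds form and none breaks. In the product, S5 is bonded to N8 and C9, N8 to S5 and C7, C7 to N8 and C6, and C6 to C7 and C9. The drawn product has a five-membered ring with sulfur and nitrogen side by side. C9 keeps its bond to the benzene ring, and the hydrogens stay on C7 and C6.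

Two conventions go in the corner of the board. The bond orders are of Wiberg's kind, in the IAO basis. Energies are given in electronic energy at B3LYP-D3(BJ)/def2-SVP in the gas phase, unless something else is named, and a barrier is counted from the complex of the two partners.

Now we walk along the path from the reactant end, with our eyes on C7, C6, S5 and C9. Where on the path does the transition state lie? The transition state comes at 14% of the stretch of the path in which the bonds change. Judged by how far the bond changes have come, the transition state is early. Looking at C7-C6 and S5-C9, we find that at 14% of the stretch of the path in which the bonds change the electronic energy at B3LYP-D3(BJ)/def2-SVP in the gas phase is 13.2 kcal/mol above the complex of the two partners, with C7-C6 at 2.22 Å (bond order 0.26), S5-C9 at 3.10 Å (0.14).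

How high is the barrier? In the calculation the climb comes out as a barrier of 13.2 kcal/mol in electronic energy above the complex of the two partners at B3LYP-D3(BJ)/def2-SVP in the gas phase. Beside it we set a barrier of 17.5 kcal/mol in electronic energy above the complex of the two partners at ωB97M-V/def2-TZVP//B3LYP-D3(BJ)/def2-SVP in the gas phase.

In how many stages does the path run? The path runs in one stage. Do C7-C6 and S5-C9 change together or one after the other? Along the path C7-C6 changes before S5-C9. C7-C6 reaches half of its change at 30% of the stretch of the path in which the bonds change, and S5-C9 reaches half of its change at 57% of that stretch.

Turning again to C7-C6 and S5-C9, we find that at 100% of the stretch of the path in which the bonds change the electronic energy at B3LYP-D3(BJ)/def2-SVP in the gas phase is 65.7 kcal/mol below the complex of the two partners, with C7-C6 at 1.44 Å (bond order 1.23), S5-C9 at 1.86 Å (1.09). At 100% of that stretch the path is not yet at its end: the energy there lies 11.3 kcal/mol above the minimum at the product end of the path. The calculation gives a -77.0 kcal/mol reaction energy in electronic energy between the minima at the two ends of the path at B3LYP-D3(BJ)/def2-SVP in the gas phase.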